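The step is drawn as `Clc1c[n:3]c2c(nc(O)c(-c3c(Cl)cccc3)c2O)c1.[CH3:6][Br:5]>>c1(nc2c([n+:3]([CH3:6])cc(Cl)c2)c(O)c1-c1c(cccc1)Cl)O.[Br-:5]`. N3 sits in a fused bicyclic ring system, bonded to one ring carbon that bears a hydrogen and to one ring fusion carbon. The carbon beyond that hydrogen-bearing neighbour carries a chlorine, and the carbon beyond the fusion carbon carries a hydroxyl group. A second ring nitrogen stands in the other ring, which also holds a second hydroxyl group and a chlorinated phenyl ring. C6 carries three hydrogens and Br5.

Which bonds change? In the product N3-C6 is a new bond and C6-Br5 is lost, leaving a positive charge on N3 and a bromide ion. As drawn, the step is a substitution of halide by a pyridine-type nitrogen.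

What should the structures allow? The forecaster reasoned that the chlorine and the second ring nitrogen would weaken N3 as a nucleophile. It expected the neighbouring hydroxyl group to tie up the lone pair of N3 and so raise the barrier. The forecaster argued that the hydroxyl groups would also donate electron density into the rings. It expected the large ring framework to stabilise the charge separation. The forecaster judged that these effects together would set the barrier. C6-Br5 should be stretched well beyond its normal length, and N3-C6 should stay noticeably longer than its final length. It reasoned that the weaker nucleophile would push the transition state slightly later in bromide departure.

What do the two bonds look like at the saddle point? The optimised transition state shows lengths of 1.88 Å for N3-C6 and 2.54 Å for C6-Br5 in the transition state, with an angle N3-C6-Br5 of 178° at the saddle point. The two neighbouring structures supply the comparison, with C6-Br5 of length 1.94 Å at the start of the path and N3-C6 at 1.48 Å at the path's end. Taking the nitrogen side, the blind forecast of 1.97 Å for N3-C6 in the transition state is 0.09 Å longer than the calculated value. The forecast of 2.47 Å for C6-Br5 is 0.07 Å shorter than the calculated value.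

How is the bonding shared at that point? Charges and Wiberg bond orders are those of GFN2-xTB. On this scale the transition state has a bond order of 0.47 for N3-C6 in the transition structure and a bond order of 0.45 for C6-Br5. Which partner gives electrons? The substrate has given up charge at the saddle point, and the bromomethane has taken up charge at the transition state.

How high is the climb? Behind the energies and geometries stands OrbMol v2, a neural network potential. Gas-phase electronic energy is meant, counted from the separated molecules, where nothing else is named. For this step the calculation arrives at a barrier of 31.0 kcal/mol. The blind forecast of 27.0 kcal/mol for the barrier lies 4.0 kcal/mol under the calculated value. A single starting conformer stands behind the barrier. The potential mimics ωB97M-V in def2-TZVPD.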